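`C/[CH:8]=[CH:6]/[CH:2]=[CH:9]/C#N.FC(F)(F)[CH:7]=[O:1]`

Both reactions use the same diene, `C/[CH:8]=[CH:6]/[CH:2]=[CH:9]/C#N`. Its terminus C9 bears the cyano group and its other terminus C8 bears a methyl group. The partner is an aldehyde whose carbonyl carbon is C7 and whose oxygen is O1. The bond C9-C7 forms and the bond C8-O1 forms, and a six-membered ring containing one oxygen results.

What is changed? Only the group on C7: trifluoromethyl in `[O:1]=[CH:7]C(F)(F)F`, methyl in `C[CH:7]=[O:1]`. The group therefore sits directly on an atom that gains a bond, and next to O1.

What would one expect from the structures alone? The forecaster reasoned that the cyano group leaves the diene short of electrons, so that the methyl aldehyde might be the better match. It thought, however, that the frontier gap would not be sharply one-sided. The forecaster argued that the fluorinated group should make C7 strongly electrophilic and weaken the carbonyl pi bond, so that C9-C7 would form more easily. It expected the trifluoromethyl member to have the lower barrier, by a moderate margin.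

For what follows, energies are given in electronic energy at ωB97M-V/def2-TZVP//B3LYP-D3(BJ)/def2-SVP in the gas phase, unless something else is named, and a barrier is counted from the separated molecules. On the direction, the blind forecast that the trifluoromethyl member would have the lower barrier holds: the barrier in electronic energy above the separated molecules at ωB97M-V/def2-TZVP//B3LYP-D3(BJ)/def2-SVP in the gas phase for the methyl member, 24.1 kcal/mol, is higher than that for the trifluoromethyl member, 17.7 kcal/mol. As to the size of the difference: the blind forecast of 3.5 kcal/mol for the gap by which the trifluoromethyl member would lie below the other, both barriers taken in electronic energy above the separated molecules at ωB97M-V/def2-TZVP//B3LYP-D3(BJ)/def2-SVP in the gas phase, came out 2.9 kcal/mol too small. In the calculation, the barrier in electronic energy above the separated molecules at ωB97M-V/def2-TZVP//B3LYP-D3(BJ)/def2-SVP in the gas phase of the trifluoromethyl member lies 6.4 kcal/mol below that of the methyl member.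

Where does each step end? At the product side, the reaction energy in electronic energy between the separate, relaxed molecules of the two sides at ωB97M-V/def2-TZVP//B3LYP-D3(BJ)/def2-SVP in the gas phase for the methyl member, -24.2 kcal/mol, is higher than that for the trifluoromethyl member, -29.6 kcal/mol.

Now the two saddle points, each a ring of six reacting atoms in the exo arrangement. As a convention, the bond orders are of Wiberg's kind, in the IAO basis and the charges are IAO charges, at B3LYP-D3(BJ)/def2-SVP. The substituted atom comes up for inspection at once: the charge on C7 at the transition state of the methyl member, 0.18 e, is more positive than that at the transition state of the trifluoromethyl member, 0.11 e. Elsewhere around the ring, the two members are about the same in the C9-C7 distance, the charge on C9, the charge on C8 and the charge on O1, all at the transition state.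

Where along its path does each saddle point lie? The transition state of the trifluoromethyl member is early, and the transition state of the methyl member is central. For the methyl member alone the two new bonds can be set against each other: at the transition state of the methyl member, C8-O1 and C9-C7 are about equally far along.

That leaves the bond from C8 to the oxygen next to the varied group. The optimised structures show that C8-O1 at the transition state of the trifluoromethyl member, 2.01 Å, is longer than that bond at the transition state of the methyl member, 1.93 Å.

How does the C8-O1 distance go with the barrier in this pair?

In this pair the lower barrier in electronic energy above the separated molecules at ωB97M-V/def2-TZVP//B3LYP-D3(BJ)/def2-SVP in the gas phase goes with the longer C8-O1 distance at the transition state.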